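`CCC(=O)[C:3](=[CH2:7])[CH2:2][N+:6](C)(C)[O-:1]>>CCC(=O)[C:3]([CH2:7][O:1][N:6](C)C)=[CH2:2]`

`C[C:3](=[CH2:7])[CH2:2][N+:6](C)(C)[O-:1]>>C[C:3]([CH2:7][O:1][N:6](C)C)=[CH2:2]`

The two reactions drawn here belong to one class: read from left to right, each is a [2,3]-Meisenheimer rearrangement of an allylic amine oxide.

The working part is the same in the propanoyl member and the methyl member: an allyl chain of C2, C3 and C7, with a double bond between C3 and C7 and with C2 joined to a positively charged nitrogen, N6. N6 also carries two methyl groups and O1, which bears the negative charge, so each molecule holds its two opposite charges on neighbouring atoms. In both reactions the C7-O1 bond forms and the C2-N6 bond breaks in the same step. C3-C2 rises to a double bond and C7-C3 drops to a single bond. The one group that is changed sits on C3: a propanoyl group, joined through its carbonyl carbon, in the propanoyl member, and a methyl group in the methyl member. C3 itself forms no new bond and breaks none, and it stands next to C2 and C7, the atoms that do. Each product is neutral: O1 now links C7 to N6, N6 keeps its two methyl groups, and C2 is the methylene end of the new double bond.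

The barriers are given in electronic energy, all of them at B3LYP-D3(BJ)/def2-SVP; which barrier is the lower is said only for gaps over 1.0 kcal/mol; a barrier means, for both members, the height above the reactant at its lowest located minimum; no structure is optimised anew in the solvent model: the geometries are the gas-phase ones. In the gas phase the calculation gives 10.0 kcal/mol for the propanoyl member and 14.6 kcal/mol for the methyl member; the propanoyl member's is the lower by 4.6 kcal/mol. The propanoyl member's barrier stands at 14.2 kcal/mol and the methyl member's at 19.3 kcal/mol in a conductor-like polarizable continuum model of acetonitrile, a gap of 5.1 kcal/mol with the propanoyl member as the lower. The barriers move by +4.2 kcal/mol for the propanoyl member and by +4.7 kcal/mol for the methyl member between the gas phase and the conductor-like model of acetonitrile; taken as the methyl member's barrier less the propanoyl member's, the gap is +4.6 kcal/mol in the gas phase and +5.1 kcal/mol in the conductor-like model of acetonitrile, a move of 0.5 kcal/mol. Over 196 counted pairs, made of 103 reactions of this class, 4.2 kcal/mol is the median size of a barrier's move and 0.8 kcal/mol that of a gap's; eight of ten gaps move by 1.4 kcal/mol or less; 110 of the pairs have a gap that is called in the gas phase: in the conductor-like model of acetonitrile the order is kept in 99 of these, turned round in none and too close to call in 11; this pair is one of those counted. Should a further pair of this class come up, carry the gap over from the gas phase to the conductor-like model of acetonitrile unchanged and allow 1.4 kcal/mol, which covers eight cases of ten; a single barrier is another matter: its median move, 4.2 kcal/mol, is at least twice the gap's, 0.8 kcal/mol; the 1.4 kcal/mol comes from the spread of the gaps' moves and says nothing of the error of the continuum model. With 0.5 kcal/mol, the move of this pair's gap lies within the allowance of 1.4 kcal/mol; and the order stands: the lower barrier is the propanoyl member's in the gas phase and in the conductor-like model of acetonitrile.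

How often such an estimate holds was counted on some computed cases of the class; for further cases it may hold less often.

With the geometries unchanged, a better level, ωB97M-V/def2-TZVP, gives gas-phase barriers of 17.3 kcal/mol for the propanoyl member and 25.0 kcal/mol for the methyl member.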